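Take the drawn reaction, `C[C:5]1(C)[CH:9]=[C:8](c2ncco2)[CH:4]=[CH:7][S:2]1>>C[C:5](C)=[CH:9]/[C:8](c1ncco1)=[CH:4]\[CH:7]=[S:2]`, and ask which groups sit on the reacting atoms. What do you see? C5 is bonded to S2 and carries two methyl groups. C8 carries the oxazole ring, while C9, C4 and C7 each carry one hydrogen. The ring has six atoms: S2, C5, C9, C8, C4 and C7.

Now go through the bonds as drawn. S2-C5 breaks. S2-C7 rises to a double bond, C5-C9 rises to a double bond and C8-C4 rises to a double bond. C9-C8 drops to a single bond and C4-C7 drops to a single bond.

The step drawn here, read from left to right, is a six-electron ring opening of a 2H-thiopyran, in which the bond from sulfur to the saturated ring carbon breaks, to an open-chain thiocarbonyl compound with a cis middle double bond.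

What would you expect from the structures alone? The forecaster reasoned that a carbon-sulfur double bond is weak next to the carbon-sulfur single bond and an extra carbon-carbon pi bond that it mistakenly credited to the ring, which in fact has the same number of carbon-carbon pi bonds as the open chain. It concluded that the closed ring should be the preferred side and the opening should be uphill. The forecaster expected the two methyl groups and the oxazole to trim that climb without erasing it. For the saddle point, the forecaster pictured a cyclic array of six electrons. It reasoned that the two methyl groups on C5 and the weak new double bond would push the barrier upward.

So how high is the saddle point? Unless the sentence names something else, read every energy as electronic energy at ωB97M-V/def2-TZVP on geometries from B3LYP-D3(BJ)/def2-SVP in the gas phase and every barrier as measured from the reactant at its lowest located minimum.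

Start with the bare electronic energy, where the calculation arrives at a barrier that comes to 31.4 kcal/mol in electronic energy above the reactant at its lowest located minimum at ωB97M-V/def2-TZVP//B3LYP-D3(BJ)/def2-SVP in the gas phase. The blind forecast of 31.0 kcal/mol for the barrier in electronic energy above the reactant at its lowest located minimum at ωB97M-V/def2-TZVP//B3LYP-D3(BJ)/def2-SVP in the gas phase lies 0.4 kcal/mol under the calculated value and counts as a hit.

What happens when you move along the kinds of energy? The next rung is a barrier that comes to 30.1 kcal/mol in electronic energy with zero-point energy above the reactant at its lowest located minimum at ωB97M-V/def2-TZVP//B3LYP-D3(BJ)/def2-SVP in the gas phase. Enthalpy brings a barrier that comes to 30.1 kcal/mol in enthalpy above the reactant at its lowest located minimum at ωB97M-V/def2-TZVP//B3LYP-D3(BJ)/def2-SVP in the gas phase.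

And the free energy? The free energy of activation is the difference in free energy between the transition state and the reactant, the quantity that governs the rate of a step at a given temperature. Here you have a barrier that comes to 29.9 kcal/mol in free energy (harmonic, 1 atm) above the reactant at its lowest located minimum at ωB97M-V/def2-TZVP//B3LYP-D3(BJ)/def2-SVP in the gas phase. Treat the low modes after Grimme and you arrive at a barrier that comes to 29.8 kcal/mol in free energy (low modes after Grimme, 1 atm) above the reactant at its lowest located minimum at ωB97M-V/def2-TZVP//B3LYP-D3(BJ)/def2-SVP in the gas phase. The standard state is the last thing to vary, and it gives a barrier that comes to 29.9 kcal/mol in free energy (harmonic, 1 M) above the reactant at its lowest located minimum at ωB97M-V/def2-TZVP//B3LYP-D3(BJ)/def2-SVP in the gas phase. With both choices in place you reach a barrier that comes to 29.8 kcal/mol in free energy (low modes after Grimme, 1 M) above the reactant at its lowest located minimum at ωB97M-V/def2-TZVP//B3LYP-D3(BJ)/def2-SVP in the gas phase.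

Where does the step lead? The path ends on a 24.1 kcal/mol reaction energy in electronic energy between the minima at the two ends of the path at ωB97M-V/def2-TZVP//B3LYP-D3(BJ)/def2-SVP in the gas phase. The geometry method alone gives a 17.3 kcal/mol reaction energy in electronic energy between the minima at the two ends of the path at B3LYP-D3(BJ)/def2-SVP in the gas phase. The best conformers give a 19.2 kcal/mol reaction energy in electronic energy between the reactant and the product, each at its lowest located minimum at ωB97M-V/def2-TZVP//B3LYP-D3(BJ)/def2-SVP in the gas phase. The blind forecast of 12.0 kcal/mol for the reaction energy in electronic energy between the reactant and the product, each at its lowest located minimum at ωB97M-V/def2-TZVP//B3LYP-D3(BJ)/def2-SVP in the gas phase lies 7.2 kcal/mol under the calculated value.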